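Student: What changes in this small ring imine over the two computed hydrogen shifts, and how high is each barrier?

Tutor: Let us begin with the drawing, `[H]/N=C1\C(C)C1O`. It is a ring of three carbon atoms. With labels on the atoms that take part it reads `[H]/N=[C:3]1/[CH:7](O)[CH:8]1C`. C3 carries the double bond to the nitrogen, and the nitrogen is no member of the ring. C7 carries the hydroxyl group and the hydrogen Ha. C8 carries the methyl group and a hydrogen of its own. Within the ring C3 is bonded to C7 and to C8, and C7 is bonded to C8. What does the opening step do to this arrangement? In step 1 C3-Ha forms and C7-Ha and C3-C8 break.

Read the consequences off the drawing. With C3-C8 broken, the ring is open, and the three carbons stand as a chain with C7 in the middle. This hydrogen, Ha, sits on C7 in the reactant and on C3 in the product. C7 has given up a bond to hydrogen, and C8 has given up a bond to carbon. C7-C8 rises to a double bond. The molecule that results is `[H]/N=C/C(O)=C\C`, with labels `[H]/N=[CH:3]/[C:7](O)=[CH:8]\C`. Read it from the nitrogen: the imine carbon C3 bears Ha, next to it comes C7 with its hydroxyl group, and then comes C8 with its methyl group.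

How high is the barrier? Before any number, the conventions. What is given here are electronic energies, without zero-point or thermal corrections, at B3LYP-D3/TZVP in the gas phase, and a barrier counts from the molecule before its step, optimised on its own. The RGD1 data set reports no path followed from any of these saddle points at a DFT level: it tied each to its reaction by a trained classifier; the energies, at B3LYP-D3/TZVP, are the set's; the bond orders and charges, at B3LYP-D3(BJ)/def2-SVP on its geometries, are ours. The data set lists step 1 in the opposite direction: there the side told here as the reactant is listed as the product, and the barrier told here is counted from the data set's own energies of the saddle point and of that side. For this ring opening the calculation finds a barrier of 67.1 kcal/mol for step 1. The step comes with a reaction energy of -28.3 kcal/mol for step 1. The way back has a reverse barrier of 95.4 kcal/mol for step 1.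

What does the saddle point look like? The reacting atoms form a ring of four atoms there. The optimised geometry shows C7-Ha at 1.58 Å and C3-C8 at 1.68 Å and C3-Ha at 1.24 Å at the saddle point of step 1. How far has each bond changed in that one picture? A word on terms: by bond order is meant the Wiberg bond order in the IAO basis, by charge the IAO charge, at B3LYP-D3(BJ)/def2-SVP on the data set's geometries. The two breaking bonds show a bond order of 0.28 for C7-Ha at the saddle point of step 1 and a bond order of 0.71 for C3-C8. The forming bond shows a bond order of 0.54 for C3-Ha, and beside it there is a bond order of 1.10 for C7-C8.

Before we turn to the next step, a note on the labels. Labels run through the whole chain; which of several like atoms carries a label into the next step is our convention and no finding.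

Now the second step, with `[H]/N=[CH:3]/[C:7](O)=[CH:8]\C` as its reactant. In step 2 C8-Ha forms and C3-Ha breaks. By its label, Ha stands on C3 in this reactant and on C8 in the product. C3 and C8 are not bonded to each other here, and C7 stands between them. Ha, C3, C7 and C8 make up the ring of four atoms that the reacting atoms form at the saddle point. What molecule does the shift give? It gives `CCC(O)=C=N`, with labels `C[CH2:8][C:7](O)=[C:3]=N`. C8 is now a methylene carbon, and with the methyl group it makes an ethyl group on C7. C7-C8 drops to a single bond. C7-C3 rises to a double bond. C3 has no hydrogen in this product and holds two double bonds, one to C7 and one to the nitrogen. C7 bears the hydroxyl group here too.

And the energies? This hydrogen shift has a barrier of 74.3 kcal/mol for step 2. It comes with a reaction energy of 14.9 kcal/mol for step 2. For the way back there is a reverse barrier of 59.3 kcal/mol for step 2. In the geometry of its saddle point we find C8-Ha at 1.49 Å and C3-Ha at 1.42 Å at the saddle point of step 2. The two bonds to Ha show a bond order of 0.42 for C8-Ha and a bond order of 0.45 for C3-Ha. For the carbon skeleton there are a bond order of 1.42 for C7-C3 and a bond order of 1.25 for C7-C8.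

What has changed between the two outer drawings? From the first structure to the last, by the labels: C8-Ha is there at the end and was not at the start; C7-Ha and C3-C8 were there at the start and are not at the end; C3-Ha forms and breaks again on the way.

That leaves the energies of this road as a whole, and a caution belongs in front of them. Each step is an entry of its own in the data set; we have joined them: one entry's product is the next entry's reactant, and its energies in the two entries agree within 0.05 kcal/mol. Whether a molecule would take this road, the numbers do not say.

First comes the matter of how the two barriers stand to each other. The largest barrier, 74.3 kcal/mol, is step 2's, and no rise to a later saddle point is larger: judged by electronic energy, step 2 is the slowest step of this chain. The highest point of this chain, the saddle point of step 1, does not belong to its slowest step: the largest barrier is step 2's.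

Next comes the matter of heights on one common scale: where the road finishes and where its top lies. The end of this chain lies 13.4 kcal/mol below the starting molecule. On the second saddle point: the saddle point of step 2 lies 46.0 kcal/mol above the starting molecule: the product of step 1 lies 28.3 kcal/mol below the starting molecule, and step 2's barrier of 74.3 kcal/mol comes on top of that. And on the top: the highest point of this chain is the saddle point of step 1, 67.1 kcal/mol above the starting molecule.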